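Two bonds have to be made in `C[Si](C)(C)[CH:4]=[N+:5]=[N-:2].C/[CH:9]=[CH:6]\C=O>>C[Si](C)(C)[C@@H:4]1[N:5]=[N:2][C@H:6](C=O)[C@@H:9]1C`: C4-C9 forms, and N2-C6 forms. What has to give way in exchange? Look at the two sides of the arrow. C9-C6 drops to a single bond, and C4-N5 drops to a single bond. Now walk around the product with me: C4, N5, N2, C6 and C9 make a five-membered ring, with the trimethylsilyl group on C4, the aldehyde group on C6 and the methyl group on C9.

As drawn, from left to right, this step is a 1,3-dipolar cycloaddition of a diazo compound to an alkene.

The saddle point and the minima on both sides were optimised at B3LYP-D3(BJ)/def2-SVP, and every other level you meet today is a single point on those geometries. At that saddle point, the reacting atoms form a ring of five atoms. Its shape is s-cis: the aldehyde oxygen stands on the same side of its bond to C6 as C9-C6. So what are your open questions? How high is the barrier at each level, and how large is each shift?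

The setting, unless another is named: electronic energy, B3LYP-D3(BJ)/def2-SVP, the gas phase, with a barrier measured from the separated molecules. Begin with the shifts. What does the dispersion term do? At B3LYP-D3(BJ)/def2-SVP, in electronic energy, the D3(BJ) dispersion term lowers the barrier, counted from the separated molecules, by 10.5 kcal/mol. Now take a different basis set. From B3LYP-D3(BJ)/def2-SVP to B3LYP-D3(BJ)/6-31G(d)//B3LYP-D3(BJ)/def2-SVP the barrier, counted from the separated molecules, falls by 1.3 kcal/mol; both barriers are in electronic energy in the gas phase. And if you take a different functional on def2-SVP? From B3LYP-D3(BJ)/def2-SVP to ωB97X-D/def2-SVP//B3LYP-D3(BJ)/def2-SVP the barrier, counted from the separated molecules, rises by 3.5 kcal/mol; both barriers are in electronic energy in the gas phase.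

Now for the barriers themselves. The calculation gives a barrier of 9.9 kcal/mol in electronic energy above the separated molecules at B3LYP-D3(BJ)/def2-SVP in the gas phase. Set beside it a barrier of 20.4 kcal/mol in electronic energy above the separated molecules at B3LYP/def2-SVP//B3LYP-D3(BJ)/def2-SVP in the gas phase. The other basis set brings a barrier of 8.6 kcal/mol in electronic energy above the separated molecules at B3LYP-D3(BJ)/6-31G(d)//B3LYP-D3(BJ)/def2-SVP in the gas phase. The other functional brings a barrier of 13.4 kcal/mol in electronic energy above the separated molecules at ωB97X-D/def2-SVP//B3LYP-D3(BJ)/def2-SVP in the gas phase.

What about the two ends of the path, reactants and product? Start again with the geometry's own level, which has a reaction energy that comes to -20.7 kcal/mol in electronic energy between the separate, relaxed molecules of the two sides at B3LYP-D3(BJ)/def2-SVP in the gas phase. Next in line stands a reaction energy that comes to -10.1 kcal/mol in electronic energy between the separate, relaxed molecules of the two sides at B3LYP/def2-SVP//B3LYP-D3(BJ)/def2-SVP in the gas phase. The other basis set brings a reaction energy that comes to -23.5 kcal/mol in electronic energy between the separate, relaxed molecules of the two sides at B3LYP-D3(BJ)/6-31G(d)//B3LYP-D3(BJ)/def2-SVP in the gas phase. Finally, you have a reaction energy that comes to -28.3 kcal/mol in electronic energy between the separate, relaxed molecules of the two sides at ωB97X-D/def2-SVP//B3LYP-D3(BJ)/def2-SVP in the gas phase.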